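Study notes on one step: `C/[N+:8]([CH2-:9])=[CH:1]/[C:4](C)=O.FC[C:5]#[CH:3]>>C[N:8]1[CH2:9][CH:3]=[C:5](CF)[C@@H:1]1[C:4](C)=O`. The forecaster thought that the two carbon ends of the left-hand molecule looked very different from each other. As drawn, from left to right, this step is a 1,3-dipolar cycloaddition of an azomethine ylide to an alkyne. Partner A is `[CH2-:9]/[N+:8](C)=[CH:1]\[C:4](C)=O`, which bears C1, C4, N8 and C9, and partner B is `[CH:3]#[C:5]CF`, which bears C3 and C5.

Reading the drawing comes next. N8 carries a methyl group and stands between C9 and C1. C9 is a bare methylene end with the formal negative charge. C1 holds one hydrogen and the acetyl group, whose carbonyl carbon is C4. In partner B, C3 is the terminal alkyne carbon with its hydrogen, and C5 carries the fluoromethyl group. C1-C5 and C9-C3 are the new bonds. The product holds a five-membered ring with one nitrogen in it.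

The forecaster reasoned that C9 was the most electron-rich and most open site. It reasoned that the acetyl group would draw charge away from C1 and get in the way there. The forecaster judged that the fluoromethyl group would make C3 the electrophilic end of the alkyne, a natural match for C9. The forecaster expected C9-C3 to be the shorter of the two contacts at the transition state and C1-C5 the longer one. The forecaster reasoned that a reactive partner A should keep the barrier down, but it thought that the acetyl group and an alkyne with no strong activation would push the barrier back up. The forecaster assumed that two new carbon-carbon bonds would make the step strongly exothermic, so it expected an early transition state with both new bonds still long.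

Now the calculation, starting with the shape of the path. The path runs in one stage. The saddle point has a single imaginary frequency of 328i cm-1.

Take the acetyl end of the ring. The optimised structure has a C1-C5 distance of 2.55 Å at the transition state. The forecast of 2.55 Å for C1-C5 came out exactly right, which counts as a hit. At the methylene end, the same structure has a C9-C3 distance of 2.32 Å. The forecast of 2.25 Å for C9-C3 came out 0.07 Å too short, which counts as a hit. For scale, the calculation has a C1-C5 distance of 1.52 Å at the product end of the path and a C9-C3 distance of 1.50 Å. Across the saddle point the motion divides: of the stretching of the two forming bonds in the imaginary mode, C1-C5 makes up 29%, and of the stretching of the two forming bonds in the imaginary mode, C9-C3 makes up 71%.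

How far have the bonds come at this point? The bond orders are of Wiberg's kind, in the IAO basis and the charges are IAO charges, at B3LYP-D3(BJ)/def2-SVP. The two new bonds carry a C1-C5 bond order of 0.17 at the transition state and a C9-C3 bond order of 0.27. Elsewhere in the structure there are a C5-C3 bond order of 2.59, a C1-C4 bond order of 1.16 and a C9-N8 bond order of 1.39. C1-C5 stands at 17% of its change in bond order, and C9-C3 stands at 25% of its change in bond order. The two forming bonds have made 21% of their change in bond order on average, with a synchronicity of 0.79 at the transition state. The blind forecast that the transition state would be early holds: this is an early transition state.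

Next, the electrons. Between the partners, partner A has given up 0.12 e of charge at the transition state, and partner B has taken up 0.12 e of charge at the transition state. Partner A brings the HOMO of partner A at -5.2 eV at B3LYP-D3(BJ)/def2-SVP and the LUMO of partner A at -1.3 eV at B3LYP-D3(BJ)/def2-SVP. Partner B brings the HOMO of partner B at -7.8 eV at B3LYP-D3(BJ)/def2-SVP and the LUMO of partner B at 0.1 eV at B3LYP-D3(BJ)/def2-SVP. The gap from the HOMO of partner B to the LUMO of partner A at B3LYP-D3(BJ)/def2-SVP, 6.5 eV, is larger than the gap from the HOMO of partner A to the LUMO of partner B at B3LYP-D3(BJ)/def2-SVP, 5.3 eV.

Energies remain. The convention for them: unless something else is named, barriers are counted from the complex of the two partners and given in electronic energy, in the gas phase, at ωB97M-V/def2-TZVP//B3LYP-D3(BJ)/def2-SVP. Bending the first molecule into its saddle-point shape costs an electronic distortion energy of partner A of 7.4 kcal/mol at B3LYP-D3(BJ)/def2-SVP in the gas phase. The alkyne partner needs an electronic distortion energy of partner B of 8.0 kcal/mol at B3LYP-D3(BJ)/def2-SVP in the gas phase. Against these stands an electronic interaction energy of -17.2 kcal/mol between the two distorted partners at the transition state at B3LYP-D3(BJ)/def2-SVP in the gas phase. The step as a whole comes with a -64.6 kcal/mol reaction energy in electronic energy between the minima at the two ends of the path at ωB97M-V/def2-TZVP//B3LYP-D3(BJ)/def2-SVP in the gas phase.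

Last comes the climb itself: level after level on the same structures (the saddle point and the minima on both sides, from B3LYP-D3(BJ)/def2-SVP), the barrier in electronic energy above the complex of the two partners in the gas phase reads 7.4 kcal/mol at B3LYP-D3(BJ)/def2-SVP, 6.4 kcal/mol at B3LYP-D3(BJ)/6-31G(d), 9.3 kcal/mol at M06-2X/def2-TZVP, 9.9 kcal/mol at ωB97X-D/6-311+G(d,p) and 9.0 kcal/mol at ωB97M-V/def2-TZVP. The blind forecast of 12.0 kcal/mol for the barrier in electronic energy above the complex of the two partners at ωB97M-V/def2-TZVP//B3LYP-D3(BJ)/def2-SVP in the gas phase came out 3.0 kcal/mol too high.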